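`C[C@H:3]1[C:2](=[O:9])[CH2:1][CH:8]=[C:6]1c1ccc(Cl)cc1>>C/[CH:3]=[C:6](\c1ccc(Cl)cc1)[CH:8]=[CH2:1].[C-:2]#[O+:9]`

`C[C@@H:3]1[C:2](=[O:9])[CH2:1][CH:8]=[C:6]1C(=O)C(F)(F)F>>C/[CH:3]=[C:6](\C(=O)C(F)(F)F)[CH:8]=[CH2:1].[C-:2]#[O+:9]`

The two reactions shown share their class: either one, taken from left to right as drawn, is a cheletropic loss of carbon monoxide from a cyclic ketone to a diene.

The 4-chlorophenyl member and the trifluoroacetyl member share one skeleton: a five-membered ring of C1, C2, C3, C6 and C8, in which C2 bears O9 as a ketone, C1 is a methylene carbon, C3 carries a methyl group, and C6 and C8 share the ring's double bond. The left-hand side of each reaction holds this one cyclic ketone; the right-hand side holds two molecules, an open-chain diene and carbon monoxide. The bond changes are the same in both members. C3-C2 and C1-C2 break, and the ring is gone. C3-C6 and C8-C1 each rise to a double bond, C6-C8 drops to a single bond, and C2-O9 rises to a triple bond. C2 and O9 make up the carbon monoxide, and C3, C6, C8 and C1 make up the chain of the diene. The group that is changed stands on C6: 4-chlorophenyl in one member, trifluoroacetyl in the other. C6 is itself an atom whose bonds change: a ring atom between C3 and C8 on the left-hand side, an inner carbon of the diene between the same two atoms on the right-hand side.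

A reaction energy is, for both members, the difference between the separate, relaxed molecules of the two sides, left-hand side subtracted from right-hand side; the four numbers rest on the structures optimised at B3LYP-D3(BJ)/def2-SVP, on which the harmonic frequencies are computed at the same level; what is compared throughout is the reaction energy at B3LYP-D3(BJ)/def2-SVP in the gas phase; two reaction energies within 1.0 kcal/mol of each other are too close to call; otherwise the more negative one is named as the lower; the conditions behind a free energy are an ideal gas at 1 atm for each molecule, and 298.15 K; two product molecules have more free motion than the one reactant had, and only the free energy counts that gain of entropy. The 4-chlorophenyl member's reaction energy in electronic energy amounts to 30.5 kcal/mol, the trifluoroacetyl member's to 33.9 kcal/mol: a difference of 3.4 kcal/mol, and the 4-chlorophenyl member lies lower. The 4-chlorophenyl member has a reaction energy of 15.0 kcal/mol in free energy, the trifluoroacetyl member one of 18.6 kcal/mol: a difference of 3.6 kcal/mol, and the 4-chlorophenyl member lies lower. Run the trifluoroacetyl member's reaction forwards and the 4-chlorophenyl member's backwards, on paper: the energy of that exchange is the trifluoroacetyl member's reaction energy less the 4-chlorophenyl member's. The shifts from electronic energy to free energy are -15.5 kcal/mol (the 4-chlorophenyl member) and -15.3 kcal/mol (the trifluoroacetyl member); the difference was +3.4 kcal/mol and becomes +3.6 kcal/mol: a change of 0.2 kcal/mol. In this class, where 320 pairs of 264 reactions are counted, the median sizes are 14.8 kcal/mol for the shift of a reaction energy and 0.3 kcal/mol for the change of a difference; in eight pairs out of ten the change stays at 0.7 kcal/mol or less; ranking is possible in electronic energy for 192 pairs: in free energy the ranking comes out the same in 163, opposite in none, too close to call in 29; the pairs counted for the class include this pair. For one more pair from the class, take the difference as it stands in electronic energy and use that value in free energy: eight pairs out of ten stay within 0.7 kcal/mol; the lower member stays the lower in 163 of 192 pairs that can be ranked; for a single reaction energy the median shift is 14.8 kcal/mol: at least twice a difference's 0.3 kcal/mol; what is measured is the change of the kind of energy, not the error of the harmonic treatment. This pair: a change of 0.2 kcal/mol in the difference, within the 0.7 kcal/mol that covers eight pairs in ten; the ranking is the same both times: the 4-chlorophenyl member lies lower in electronic energy and in free energy.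

How often such an estimate holds was counted on some computed cases of the class; for further cases it may hold less often.

B3LYP-D3(BJ)/def2-SVP puts the electronic reaction energies too high: on the same geometries ωB97M-V/def2-TZVP gives +25.1 kcal/mol for the 4-chlorophenyl member and +29.0 kcal/mol for the trifluoroacetyl member.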